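The forecaster thought of a closed loop of reacting atoms on first sight of these structures. The reaction as drawn is `C[CH:6]([NH2:5])[CH2:2][C:3]1(C)O[CH:8]1O>>C[C:3](O[CH2:8]O)=[CH2:2].[H]/[N:5]=[CH:6]\C`. On the left, C3 and C8 are the two carbons of a three-membered ring closed by an oxygen. C3 also carries a methyl group and C8 carries a hydroxyl group. C2 is a methylene carbon that links C3 to C6, and C6 carries a methyl group and the amino nitrogen N5, with H5 as one of its hydrogens. On the right stand two fragments. One holds the former H5 on C8 and the other holds N5 doubly bonded to C6. Reading across, C8-H5 forms, while N5-H5, C6-C2 and C3-C8 break. C6-N5 rises to a double bond and C3-C2 rises to a double bond. The ring oxygen stays attached to both C3 and C8, so the three-membered ring opens into a chain.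

The forecaster pictured H5, N5, C6, C2, C3 and C8 as one ring of six atoms. It reasoned that opening the three-membered ring should pay back part of the cost. The forecaster reasoned that N5-H5 would be a strong bond to give up and, probably mistakenly, that the transfer of H5 would cost more than from a carbon donor; in such cyclic steps an N-H usually gives up its hydrogen at least as easily as a plain alkyl C-H. The forecaster judged that three bonds breaking against one forming would demand a great deal of reorganisation. On balance it expected a barrier above that of ordinary fragmentations in systems with no such ring, brought down in part by the ring opening. For the geometry, the forecaster expected the stretch of C3-C8 to profit from the ring opening. The forecaster reasoned that C6-C2 would depend on the growth of the double bond between C6 and N5. It guessed a length for each of the two bonds. It pictured H5 roughly midway between N5 and C8, and it judged the transition state to be central.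

Now to the calculation. For the energies that come next, energies are given in electronic energy at M06-2X/def2-TZVP//B3LYP-D3(BJ)/def2-SVP in the gas phase, unless something else is named, and a barrier is counted from the minimum at the reactant end of the path. Keeping the structures of the saddle point and of the minima on both sides as B3LYP-D3(BJ)/def2-SVP gave them, the barrier in electronic energy above the minimum at the reactant end of the path in the gas phase is 67.9 kcal/mol at B3LYP-D3(BJ)/def2-SVP, 78.4 kcal/mol at ωB97M-V/def2-TZVP and 77.2 kcal/mol at M06-2X/def2-TZVP. The blind forecast of 40.0 kcal/mol for the barrier in electronic energy above the minimum at the reactant end of the path at M06-2X/def2-TZVP//B3LYP-D3(BJ)/def2-SVP in the gas phase was 37.2 kcal/mol too low. For the whole step the calculation has an 11.7 kcal/mol reaction energy in electronic energy between the minima at the two ends of the path at M06-2X/def2-TZVP//B3LYP-D3(BJ)/def2-SVP in the gas phase.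

Next comes the geometry, beginning in the carbon chain. The optimised structures have C6-C2 measuring 1.55 Å at the reactant end of the path and C6-C2 measuring 2.17 Å at the transition state. The forecast of 2.15 Å for C6-C2 was 0.02 Å too short, which counts as a hit. Over at the two carbons that carry the ring oxygen they have C3-C8 measuring 1.48 Å at the reactant end of the path and C3-C8 measuring 1.97 Å at the transition state. For this ring bond, the forecast of 2.03 Å for C3-C8 was 0.06 Å too long, which counts as a hit. C6-C2 at the transition state, 2.17 Å, is longer than C3-C8, 1.97 Å. Along the path C3-C8 and C6-C2 change together.

The travelling hydrogen starts out with N5-H5 measuring 1.02 Å at the reactant end of the path. In the saddle point it stands between its two partners, with N5-H5 measuring 1.21 Å at the transition state and C8-H5 measuring 1.47 Å. The path ends with C8-H5 measuring 1.10 Å at the product end of the path.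

Lengths are one measure of a bond and electron counts are another. The bond orders are of Wiberg's kind, in the IAO basis and the charges are IAO charges, at B3LYP-D3(BJ)/def2-SVP. For the hydrogen in transit the saddle point has N5-H5 with a bond order of 0.55 at the transition state and C8-H5 with a bond order of 0.35. The two carbon-carbon bonds on their way out stand at C6-C2 with a bond order of 0.40 and C3-C8 with a bond order of 0.32. The two new double bonds appear as C6-N5 with a bond order of 1.42 and C3-C2 with a bond order of 1.44. The carbon receiving the hydrogen shows 0.26 e on C8 at the reactant end of the path and 0.09 e on C8 at the transition state. The nitrogen giving it up shows -0.55 e on N5 at the reactant end of the path and -0.46 e on N5 at the transition state.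

How far has each bond come? C8-H5 has made 38% of its change in bond order, and N5-H5 has made 42% of its change in bond order. For the two carbon-carbon bonds on their way out, C6-C2 has made 59% of its change in bond order, and C3-C8 has made 66% of its change in bond order. The four forming and breaking bonds have made 51% of their change in bond order on average, with a synchronicity of 0.85 at the transition state. The path has a single stage. On the place of the saddle point between the two ends, the blind forecast that the transition state would be central holds: this is a central transition state.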